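`O=Cc1cccc([C:8]#[N+:4][S-:7])c1.Cl[C:2]#[CH:3]`

Chlorine sits on C2 of the alkyne and hydrogen on C3, and a meta-formylphenyl ring sits on C8, the carbon end of the nitrile sulfide: `O=Cc1cccc([C:8]#[N+:4][S-:7])c1.Cl[C:2]#[CH:3]>>O=Cc1cccc(-[c:8]2[n:4][s:7][c:2](Cl)[cH:3]2)c1`.

The step drawn here, read from left to right, is a 1,3-dipolar cycloaddition of a nitrile sulfide to an alkyne.

The left side holds two molecules. In the nitrile sulfide the dipole runs from C8 through N4 to S7, with a triple bond C8-N4, a formal positive charge on N4 and a formal negative charge on S7. The second molecule is chloroacetylene, with its triple bond C3-C2. The right side holds one molecule, an isothiazole, whose five-membered ring contains C8, N4, S7, C2 and C3 in that sequence. Two bonds form. The new bond C8-C3 joins the carbon end of the dipole to the alkyne carbon that bears hydrogen, and the new bond S7-C2 joins the sulfur end to the alkyne carbon that bears chlorine. The chlorine therefore ends on the ring carbon bonded to sulfur. No bond breaks outright in the drawing. C8-N4 and C3-C2, each a triple bond on the left, are ring bonds on the right, and each is a double bond in a Kekulé drawing of the isothiazole. The product carries no formal charges.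

Throughout this class two molecules become one; a reaction energy here is the product side's energy less the reactant side's, taken between the separate, relaxed molecules of the two sides; everything here is at B3LYP-D3(BJ)/def2-SVP in the gas phase, the geometries and harmonic frequencies too; free energies are for ideal gases at 298.15 K, each species at 1 atm. In electronic energy the reaction energy is -85.7 kcal/mol, in free energy -69.5 kcal/mol: this step's correction comes to +16.2 kcal/mol. Two molecules end as one, so free motion has turned into vibration: the entropy term alone comes to +13.6 kcal/mol; the remaining +2.6 kcal/mol of the correction comes from zero-point energy and thermal enthalpy. Over all 22,021 computed steps in which two molecules become one, whatever their class, none larger than 28 non-hydrogen atoms, the correction has a median of +18.1 kcal/mol, and four in five lie between +16.1 kcal/mol and +19.7 kcal/mol; so a step of no known class is estimated by its electronic reaction energy plus 18.1 kcal/mol, with 2.0 kcal/mol as the margin. The margin is too narrow for some kinds of joining, though, whose correction is only about 15 kcal/mol. In this one class 396 steps are counted: median correction +17.4 kcal/mol, four fifths of them between +15.9 kcal/mol and +19.4 kcal/mol; the step told here stands inside that range. On a further step of the class the estimate of the reaction energy in free energy is its electronic reaction energy plus 17.4 kcal/mol, give or take 2.0 kcal/mol, as far as that range reaches from the median; both margins are on the correction between the two kinds of energy, neither on the level's own error. On this step, by the count of molecules alone, -85.7 kcal/mol plus 18.1 kcal/mol gives -67.6 kcal/mol, 1.9 kcal/mol from the computed -69.5 kcal/mol: inside the count's margin of 2.0 kcal/mol. With the class's median instead, -85.7 kcal/mol plus 17.4 kcal/mol makes -68.3 kcal/mol, 1.2 kcal/mol away from the computed -69.5 kcal/mol, inside the class's margin of 2.0 kcal/mol; the nearer estimate is the class's.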